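A piperidine ring and a benzene ring make up `c1(ccc(Cl)cc1/C=[N:6]/[CH:4]1[CH2:7][CH2:1][N:5]([CH2:3][CH2:2]1)C(OCC)=O)O`, joined through an imine link: C4 of the piperidine bears N6, and N6 is double-bonded to a carbon carrying the benzene ring. That benzene ring has a hydroxyl group beside the link and a chlorine atom opposite the hydroxyl, while N5 carries an ethoxycarbonyl group. The motion is a piperidine ring leaving its chair. The atoms C3-C2-C4-C7-C1-N5 do the moving, with the imine arm on C4 and the carbamate on N5 carried along. OrbMol v2 (a neural network potential) produced energies and coordinates. Which way does the arm on C4 point at the start, and what shape does the ring reach at the end of the step? In the chair, N6 on C4 is equatorial. From the chair the ring passes to a twist-boat. How deep is the puckering along the path, and does N5 keep its geometry as the ring folds? The ring's puckering amplitude is 0.56 Å in the chair, 0.61 Å at the top and 0.76 Å in the twist-boat. The total of the bond angles around N5 reads 360° at the top, against about 360° in the chair and about 360° in the twist-boat. What does the step cost? Values are gas-phase electronic energy, counted from the starting form. The ring needs a climb of 7.1 kcal/mol to the saddle point. The path began from one starting conformer. The end lies 4.6 kcal/mol above the start. The potential approximates ωB97M-V/def2-TZVPD. The energy profile also gives 2.5 kcal/mol for the reverse step. The inverted chair lies beyond this step and was not computed.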